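`C[C:6](=[S:3])[O:8][c:5]1cccc(C(=O)C(F)(F)F)c1`

Student: Which bonds are new in this step, which are gone, and what stands around the reacting atoms?

Tutor: On the left of the drawing, a methyl group and a doubly bonded sulfur, S3, sit on C6, and O8 joins C6 to the ring carbon C5: `C[C:6](=[S:3])[O:8][c:5]1cccc(C(=O)C(F)(F)F)c1>>C[C:6]([S:3][c:5]1cccc(C(=O)C(F)(F)F)c1)=[O:8]`.

As drawn, from left to right, this step is a 1,3 shift of an aryl group from oxygen to sulfur in O-aryl thiono compounds.

Let us take the left-hand molecule slowly. It is a thiono ester of acetic acid, and S3 is bonded to C6 alone. The benzene ring bears two substituents, and they stand meta to each other: O8 on C5, and a ketone group whose carbonyl carbon also carries a trifluoromethyl group. Both ring neighbours of C5 carry hydrogen.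

The right-hand molecule is a thiol ester of the same acid. Here S3 has two partners, C6 and C5, and O8 has one, C6. The new bond is C5-S3, joining the ring carbon to sulfur. The bond C5-O8 breaks, as C5 passes from O8 to S3. Around C6, O8-C6 rises to a double bond and C6-S3 drops to a single bond. The product holds two carbonyl groups, the ketone on the ring and the one at C6, whereas the reactant holds the ketone alone. Both molecules are neutral, and neither drawing shows a formal charge on any atom.

The two levels differ in how the energy is computed, not in the structures: the geometries are those of B3LYP-D3(BJ)/def2-SVP; the comparison is of electronic energies in the gas phase; each reaction energy is taken between the reactant and the product, each at its lowest located minimum.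

From B3LYP-D3(BJ)/def2-SVP to B3LYP-D3(BJ)/def2-TZVP this step's reaction energy goes from -10.8 kcal/mol to -13.2 kcal/mol, a shift of -2.4 kcal/mol.

Within the class, over 253 counted steps, the shift has a median of -2.4 kcal/mol, eight of ten from -2.9 kcal/mol to -2.2 kcal/mol; this step, one of those counted, lies inside that span.

For a further step in this class, the class's rule gives that step's reaction energy at B3LYP-D3(BJ)/def2-TZVP as the one at B3LYP-D3(BJ)/def2-SVP less 2.4 kcal/mol; 0.5 kcal/mol is the margin, that span's farthest reach from its median; it is the shift's spread that the margin measures: how near either level comes to the true value is another matter.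

Worked on this step, -10.8 kcal/mol less 2.4 kcal/mol makes -13.2 kcal/mol: the value at B3LYP-D3(BJ)/def2-TZVP, to the tenth; without the median shift the two values lie 2.4 kcal/mol apart.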